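Which bonds change in `[CH:9]#[N+:7][CH2-:6].CCS[CH:1]=[CH2:4]>>CCS[C@@H:1]1[CH2:6][N:7]=[CH:9][CH2:4]1`, and how high is the barrier of this step?

Two bonds have to be made, C9-C4 and C6-C1, and no bond has to be broken outright. As drawn, from left to right, this step is a 1,3-dipolar cycloaddition of a nitrile ylide to an alkene.

Take the two molecules in turn. The nitrile ylide `[CH:9]#[N+:7][CH2-:6]` is a chain of three heavy atoms: C9, N7 and C6. C9 bears one hydrogen and is triply bonded to N7. N7 bears the formal positive charge and has a single bond to C6. C6 is a methylene carbon with the formal negative charge. The chain has no substituent beyond these three hydrogens.

The alkene `CCS[CH:1]=[CH2:4]` has its double bond between C1 and C4. C4 is a methylene end with two hydrogens. C1 bears one hydrogen and a sulfur atom, and that sulfur carries an ethyl group. This sulfur and its ethyl group are the one substituent on the alkene, and the bonds that change do not include any of theirs.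

Now pair the atoms. The outer atoms of the ylide chain are C9 and C6, and the atoms of the alkene double bond are C4 and C1. C9 forms its new bond to C4, the methylene end. C6 forms its new bond to C1, the carbon that bears sulfur. C4-C1 drops to a single bond.

The product `CCS[C@@H:1]1[CH2:6][N:7]=[CH:9][CH2:4]1` has a new five-membered ring, with one nitrogen and four carbons, and it has no formal charges. N7 is a neutral ring nitrogen, doubly bonded to C9, which keeps its hydrogen. C1 is a stereocentre that bears its hydrogen, the sulfur with its ethyl group, C4 and C6.

In this class two molecules meet at the saddle point; level, geometries and harmonic frequencies: B3LYP-D3(BJ)/def2-SVP; ideal gases, 298.15 K, 1 atm each; barriers count from the separated molecules. The Gibbs free energy of activation is the electronic barrier plus the changes in zero-point energy and thermal enthalpy, plus the entropy term, which is minus the temperature times the change in entropy. In electronic energy 3.8 kcal/mol, in free energy 17.0 kcal/mol: this reaction's correction comes to +13.2 kcal/mol. By itself the entropy term is +12.3 kcal/mol: two molecules that moved freely are one unit at the saddle point, and that motion is now vibration. 104 reactions of the class are counted: their median correction is +13.2 kcal/mol, and four of five run from +12.6 kcal/mol to +13.8 kcal/mol; here it lies inside that range. Among these reactions a correction of +13.2 kcal/mol brought the electronic barrier to the one in free energy, within a margin of 0.6 kcal/mol, in at least four cases in five. For this reaction the sum is 17.0 kcal/mol, the computed barrier 17.0 kcal/mol: a gap of 0.0 kcal/mol, inside the margin.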